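`CCOc1ccc(/[N:8]=[CH:1]/[C:7](C)=[N+:3]=[N-:4])cc1`

Notes on this closure, structures first. N8 carries the para-ethoxyphenyl ring and is drawn double-bonded to C1, which bears a single hydrogen. C1 is joined to C7, and C7 bears a methyl group and the diazo unit, with N3 attached to C7 and N4 at the end of the chain. N3 has the formal plus charge and N4 the formal minus.

The step as drawn: `CCOc1ccc(/[N:8]=[CH:1]/[C:7](C)=[N+:3]=[N-:4])cc1>>CCOc1ccc(-[n:8]2[cH:1][c:7](C)[n:3][n:4]2)cc1`.

The step drawn here, read from left to right, is a ring closure of an alpha-diazoimine to a 1,2,3-triazole.

The one new bond on the drawing is N8-N4, and nothing is drawn as breaking. The product ring has five atoms, two carbons and three nitrogens. The aryl group stays on N8, the methyl group on C7 and the hydrogen on C1.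

The forecaster pictured the pi electrons of the imine, the carbon-carbon linkage and the diazo unit reorganizing with no leaving group involved. The forecaster thought the lone pair on N8 could be brought toward N4 once the chain closed up. The forecaster reasoned that the main cost would lie in geometry, in bending the diazo unit and rotating the chain until N8 and N4 came within bonding distance. The forecaster judged that such a closure would be facile. The forecaster reasoned that the open diazo compound would store considerable energy and that forming the triazole ring with its extra sigma bond would release much of it.

What does the closure cost? What follows is electronic energy at ωB97M-V/def2-TZVP on geometries from B3LYP-D3(BJ)/def2-SVP in the gas phase wherever nothing else is named, with each barrier counted from the minimum at the reactant end of the path. The closure faces an 8.8 kcal/mol barrier in electronic energy above the minimum at the reactant end of the path at ωB97M-V/def2-TZVP//B3LYP-D3(BJ)/def2-SVP in the gas phase. The blind forecast of 14.0 kcal/mol for the barrier in electronic energy above the minimum at the reactant end of the path at ωB97M-V/def2-TZVP//B3LYP-D3(BJ)/def2-SVP in the gas phase was 5.2 kcal/mol too high.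

Now the kinds of energy, one after another, starting from that bare electronic number. With zero-point energy counted, the step has an 8.5 kcal/mol barrier in electronic energy with zero-point energy above the minimum at the reactant end of the path at ωB97M-V/def2-TZVP//B3LYP-D3(BJ)/def2-SVP in the gas phase. Enthalpy comes next, with a 7.9 kcal/mol barrier in enthalpy above the minimum at the reactant end of the path at ωB97M-V/def2-TZVP//B3LYP-D3(BJ)/def2-SVP in the gas phase. Harmonic free energy gives a 9.5 kcal/mol barrier in free energy (harmonic, 1 atm) above the minimum at the reactant end of the path at ωB97M-V/def2-TZVP//B3LYP-D3(BJ)/def2-SVP in the gas phase. Low modes treated after Grimme leave a 9.3 kcal/mol barrier in free energy (low modes after Grimme, 1 atm) above the minimum at the reactant end of the path at ωB97M-V/def2-TZVP//B3LYP-D3(BJ)/def2-SVP in the gas phase.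

The standard state of a free energy for dissolved species is a reference concentration, the molar one, where a gas uses a reference pressure. On the molar scale the harmonic treatment has a 9.5 kcal/mol barrier in free energy (harmonic, 1 M) above the minimum at the reactant end of the path at ωB97M-V/def2-TZVP//B3LYP-D3(BJ)/def2-SVP in the gas phase. The Grimme treatment on that scale has a 9.3 kcal/mol barrier in free energy (low modes after Grimme, 1 M) above the minimum at the reactant end of the path at ωB97M-V/def2-TZVP//B3LYP-D3(BJ)/def2-SVP in the gas phase.

Now the level of theory, with the geometries kept fixed.

On the geometries optimised at B3LYP-D3(BJ)/def2-SVP, the saddle point's and those of the minima on both sides, the barrier in electronic energy above the minimum at the reactant end of the path in the gas phase comes to 6.6 kcal/mol at B3LYP-D3(BJ)/def2-SVP, 7.0 kcal/mol at B3LYP/6-31G(d), 9.6 kcal/mol at M06-2X/6-31G(d), 11.0 kcal/mol at M06-2X/def2-TZVP and 8.8 kcal/mol at ωB97M-V/def2-TZVP. Taking the shifts one at a time, set against B3LYP-D3(BJ)/def2-SVP, B3LYP/6-31G(d)//B3LYP-D3(BJ)/def2-SVP moves the barrier, counted from the minimum at the reactant end of the path, by 0.4 kcal/mol, which counts as about the same, both in electronic energy in the gas phase. Next in line, set against B3LYP-D3(BJ)/def2-SVP, M06-2X/6-31G(d)//B3LYP-D3(BJ)/def2-SVP raises the barrier, counted from the minimum at the reactant end of the path, by 3.0 kcal/mol, both in electronic energy in the gas phase. And for the remaining one, set against B3LYP-D3(BJ)/def2-SVP, M06-2X/def2-TZVP//B3LYP-D3(BJ)/def2-SVP raises the barrier, counted from the minimum at the reactant end of the path, by 4.4 kcal/mol, both in electronic energy in the gas phase.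

Where does the step lead? The step ends with a -21.7 kcal/mol reaction energy in electronic energy between the minima at the two ends of the path at B3LYP-D3(BJ)/def2-SVP in the gas phase. The closure shows a -27.1 kcal/mol reaction energy in electronic energy between the minima at the two ends of the path at ωB97M-V/def2-TZVP//B3LYP-D3(BJ)/def2-SVP in the gas phase. The blind forecast of -38.0 kcal/mol for the reaction energy in electronic energy between the minima at the two ends of the path at ωB97M-V/def2-TZVP//B3LYP-D3(BJ)/def2-SVP in the gas phase was 10.9 kcal/mol too low.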